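`C[N+:2](=[CH2:1])[CH-:9][C:10](F)=[C:4](C)[CH3:3]`

The question is which bonds this step changes and what the calculation gives for it. Read off the structures, a methyl group sits on N2 beside the methylene C1, and a second methyl group sits on C4 beside the methyl carbon C3, in `C[N+:2](=[CH2:1])[CH-:9][C:10](F)=[C:4](C)[CH3:3]>>C[N:2]([CH3:1])/[CH:9]=[C:10](/F)[C:4](C)=[CH2:3]`. As drawn, from left to right, this step is a [1,6] shift of hydrogen from a methyl group, cis to the dipole on the far carbon of the vinyl group, to the methylene end of a vinyl azomethine ylide, giving an N-methyl-1-aminodiene. The reactant, `[CH2:1]=[N+:2](C)[CH-:9][C:10](F)=[C:4](C)[CH3:3]`, is the ylide: N2 carries the formal positive charge and a double bond to C1, C9 carries the formal negative charge and one hydrogen, and C10 carries a fluorine and a double bond to C4. The product, `[CH2:3]=[C:4](C)/[C:10](F)=[CH:9]\[N:2](C)[CH3:1]`, is the neutral aminodiene, in which C1 is a methyl group on N2 and C3 is a methylene end. H3 passes from C3 to C1: H3-C1 forms and H3-C3 breaks. N2-C1 drops to a single bond. C10-C9 rises to a double bond, C4-C10 drops to a single bond, and C3-C4 rises to a double bond. One set of geometries, optimised at B3LYP-D3(BJ)/def2-SVP, serves both levels; reaction energies are differences between the reactant and the product, each at its lowest located minimum; electronic energies in the gas phase are used throughout. This step's reaction energy is -19.8 kcal/mol at M06-2X/def2-TZVP and -21.7 kcal/mol at ωB97M-V/def2-TZVP: a shift of -1.9 kcal/mol. For this class (127 counted steps), the shift has a median of -1.7 kcal/mol, eight of ten from -2.6 kcal/mol to -1.0 kcal/mol; this step, one of those counted, lies inside that span. On a further step of the class, take 1.7 kcal/mol off the value at M06-2X/def2-TZVP, and the result estimates that step's reaction energy at ωB97M-V/def2-TZVP; 0.9 kcal/mol is the margin, that span's farthest reach from its median; it is the shift's spread that the margin measures: how near either level comes to the true value is another matter; the margin, 0.9 kcal/mol, is more than half of the median's 1.7 kcal/mol: the rule tells which way the reaction energy shifts rather than by how much. Worked on this step, -19.8 kcal/mol less 1.7 kcal/mol makes -21.5 kcal/mol; the value computed at ωB97M-V/def2-TZVP is -21.7 kcal/mol; the two values lie 0.2 kcal/mol apart, inside the margin; the rule aside, 1.9 kcal/mol separates the value at M06-2X/def2-TZVP from the value at ωB97M-V/def2-TZVP.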